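In `COCc1cccc[c:2]1[O:7][C:5](C)=[S:9]>>COCc1cccc[c:2]1[S:9][C:5](C)=[O:7]` one bond has to be made, C2-S9, and one has to be broken, C2-O7. The ring carbon C2 starts out bonded to O7, and O7 is bonded to C5, which carries a methyl group and a double bond to S9. In the product C2 carries S9 in place of O7, and S9 is bonded to C5. O7-C5 rises to a double bond and C5-S9 drops to a single bond. The methoxymethyl group on the ring carbon next to C2 stands unchanged on both sides. The step drawn here, read from left to right, is a 1,3 shift of an aryl group from oxygen to sulfur in O-aryl thiono compounds.

This discussion concerns one saddle point. That saddle point and the minima on both sides of it were optimised at B3LYP-D3(BJ)/def2-SVP in the gas phase. The two other levels considered, PBE0-D3(BJ)/def2-TZVP and ωB97X-D/def2-TZVP, are single points on those geometries. How high is the barrier of this step at the level of the geometry? What does going to each of the other levels do to that figure, and in which direction? And what happens to the reaction energy? Unless something else is named, an energy here is an electronic energy at B3LYP-D3(BJ)/def2-SVP in the gas phase and a barrier is counted from the reactant at its lowest located minimum.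

Take the shifts first, for this same saddle point: with B3LYP-D3(BJ)/def2-SVP as the reference, PBE0-D3(BJ)/def2-TZVP//B3LYP-D3(BJ)/def2-SVP gives a barrier, counted from the reactant at its lowest located minimum, that is 1.1 kcal/mol lower, in electronic energy in the gas phase. Turning to the second single-point level, with B3LYP-D3(BJ)/def2-SVP as the reference, ωB97X-D/def2-TZVP//B3LYP-D3(BJ)/def2-SVP gives a barrier, counted from the reactant at its lowest located minimum, that is 2.6 kcal/mol higher, in electronic energy in the gas phase. As for the barriers themselves, the barrier in electronic energy above the reactant at its lowest located minimum in the gas phase, always with the saddle point and the minima on both sides as optimised at B3LYP-D3(BJ)/def2-SVP, comes to 41.6 kcal/mol at B3LYP-D3(BJ)/def2-SVP, 40.5 kcal/mol at PBE0-D3(BJ)/def2-TZVP and 44.2 kcal/mol at ωB97X-D/def2-TZVP.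

The other end of the path is the product, with C2-S9 in place of C2-O7. Between the two ends, the calculation arrives at a reaction energy of -10.2 kcal/mol in electronic energy between the reactant and the product, each at its lowest located minimum at B3LYP-D3(BJ)/def2-SVP in the gas phase. The first of the single-point levels yields a reaction energy of -12.7 kcal/mol in electronic energy between the reactant and the product, each at its lowest located minimum at PBE0-D3(BJ)/def2-TZVP//B3LYP-D3(BJ)/def2-SVP in the gas phase. The second, applied to the same minima, leads to a reaction energy of -11.9 kcal/mol in electronic energy between the reactant and the product, each at its lowest located minimum at ωB97X-D/def2-TZVP//B3LYP-D3(BJ)/def2-SVP in the gas phase.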